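Anyone planning this ring would start with the drawing. The diene `[CH2:8]=[CH:6][CH:5]=[CH2:2]` carries no substituent at all: C8 and C2 are its two methylene ends, and C6 and C5 are the inner carbons. The dienophile `O=C(C(F)(F)F)[CH:7]=[CH2:1]` has a methylene end, C1, double-bonded to C7. C7 carries a carbonyl group, and the carbonyl carbon carries a trifluoromethyl group. All the decoration of this pair therefore stands on one side, right next to C7.

The whole change reads `[CH2:8]=[CH:6][CH:5]=[CH2:2].O=C(C(F)(F)F)[CH:7]=[CH2:1]>>O=C(C(F)(F)F)[C@H:7]1[CH2:2][CH:5]=[CH:6][CH2:8][CH2:1]1`. Two new bonds form, C8-C1 and C2-C7, and they close a six-membered ring. C1-C7, C8-C6 and C5-C2 each drop to a single bond, while C6-C5 rises to a double bond. The carbonyl and trifluoromethyl groups stay as they are and end up on the ring carbon C7.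

Here is the fork. Both paths make these same bonds and reach the same product, `O=C([C@H]1CC=CCC1)C(F)(F)F`. What separates them is a name: endo on one side and exo on the other, each with the reacting atoms in a ring of six and each with the carbonyl group s-cis to the reacting C1-C7 double bond.

The forecaster reasoned that the endo arrangement would place the carbonyl group over the diene. The forecaster expected that overlap and attraction between the two would help that transition state. It argued that the exo arrangement would give up this contact and that it would gain little on a diene this plain. It thought that the trifluoromethyl group would stand too far from the ring to interfere on either path. It judged that gas-phase calculations of this kind would show a clear endo preference. The forecaster expected that the endo path would have the lower barrier, and it guessed a figure for the gap between the two.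

The level is ωB97M-V/def2-TZVP//B3LYP-D3(BJ)/def2-SVP in the gas phase and the energies are given in electronic energy, unless something else is named; a barrier is counted from the separated molecules. The blind forecast that the endo path would have the lower barrier holds: the barrier in electronic energy above the separated molecules at ωB97M-V/def2-TZVP//B3LYP-D3(BJ)/def2-SVP in the gas phase on the endo path, 12.1 kcal/mol, is lower than that on the exo path, 14.3 kcal/mol. On the size of the difference, the blind forecast of 1.5 kcal/mol for the gap by which the endo path would lie below the other, both barriers taken in electronic energy above the separated molecules at ωB97M-V/def2-TZVP//B3LYP-D3(BJ)/def2-SVP in the gas phase, came out 0.7 kcal/mol too small, which counts as a hit.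

Now to the two transition states, one at a time. By bond order is meant the Wiberg bond order in the IAO basis, at B3LYP-D3(BJ)/def2-SVP. Two distances tell how far each path has come: C8-C1, at the dienophile carbon that bears only hydrogens, and C2-C7, at the carbon that bears the carbonyl group.

The optimised endo structure has 2.03 Å for C8-C1 and 2.67 Å for C2-C7 at the endo transition state; at the endo transition state, C2-C7 is less advanced than C8-C1. The exo structure shows 2.04 Å for C8-C1 and 2.63 Å for C2-C7 at the exo transition state; at the exo transition state, C2-C7 is less advanced than C8-C1. As for where each saddle point stands between the starting pair and the ring, the transition state is early in both paths.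

Put the two paths next to each other. The endo path is favoured over the exo path, of the paths computed: the barrier in electronic energy above the separated molecules at ωB97M-V/def2-TZVP//B3LYP-D3(BJ)/def2-SVP in the gas phase of the exo path lies 2.2 kcal/mol above that of the endo path.

What separates the two transition states in shape? The two paths are about the same in the C8-C1 distance, the share of its change in bond order that C8-C1 has made and the share of its change in bond order that C2-C7 has made, all at the transition state. That leaves the bond at the carbon with the carbonyl group: C2-C7 at the exo transition state, 2.63 Å, is shorter than that bond at the endo transition state, 2.67 Å.

Both paths end in the same molecule, and the reaction energy in electronic energy between the separate, relaxed molecules of the two sides at ωB97M-V/def2-TZVP//B3LYP-D3(BJ)/def2-SVP in the gas phase on the endo path, -46.5 kcal/mol, and that on the exo path, -46.5 kcal/mol, are about the same.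

One further pair of barriers comes from the method that produced the geometries: the barrier in electronic energy above the separated molecules at B3LYP-D3(BJ)/def2-SVP in the gas phase on the endo path, 4.7 kcal/mol, is lower than that on the exo path, 6.6 kcal/mol.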